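`c1ccc([C:8]#[N+:1][CH2-:6])cc1.c1cc([C:3]#[CH:9])co1>>c1ccc([C:8]2=[N:1][CH2:6][CH:9]=[C:3]2c2ccoc2)cc1`

`[CH:8]#[N+:1][CH2-:6].c1cc([C:3]#[CH:9])co1>>c1cc([C:3]2=[CH:9][CH2:6][N:1]=[CH:8]2)co1`

The two reactions shown share their class: either one, taken from left to right as drawn, is a 1,3-dipolar cycloaddition of a nitrile ylide to an alkyne.

Same in both: the alkyne on the left-hand side, a furan ring joined through C3 to the triple bond C3-C9, with a hydrogen on the end carbon C9. The other molecule on the left is the three-atom chain C8, N1, C6, in the phenyl member as in the hydrogen member: C8 triply bonded to N1, a formal plus charge on N1, and C6 a methylene end with a formal minus charge. On the right of each member stands one molecule, with a new five-membered ring that has one nitrogen in it and carries formal charges nowhere. Reading round that ring: C8, N1, C6, C9, C3, and back to C8. Two bonds form, C8-C3 and C6-C9. As drawn, none breaks: C3-C9 is triple on the left and double on the right, and the triple bond between carbon and nitrogen in the chain is a double bond in the ring. The one group changed sits on C8: a phenyl group in the phenyl member, a hydrogen in the hydrogen member. On the left C8 is an end of the chain's triple bond; on the right C8 is a ring atom and an end of the new bond C8-C3, so on both sides the group stands directly on an atom whose bonds change.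

Neither the level nor the medium changes: each number is a reaction energy at B3LYP-D3(BJ)/def2-SVP in the gas phase; which member has the lower, that is the more negative, reaction energy is said only for differences above 1.0 kcal/mol; for both members the reaction energy is taken between the separate, relaxed molecules of the two sides, right-hand side less left-hand side; reactants and products keep the structures optimised at B3LYP-D3(BJ)/def2-SVP, where their harmonic frequencies are computed as well; the conditions behind a free energy are an ideal gas at 1 atm for each molecule, and 298.15 K; two molecules end as one in both reactions: translation and rotation are given up for vibration, a loss of entropy that the free energy counts and the electronic energy does not.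

In electronic energy, -90.9 kcal/mol is computed as the reaction energy of the phenyl member, -92.5 kcal/mol as that of the hydrogen member; the difference comes to 1.6 kcal/mol, and the lower value belongs to the hydrogen member.

The phenyl member has a reaction energy of -71.3 kcal/mol in free energy, the hydrogen member one of -73.8 kcal/mol; the two differ by 2.5 kcal/mol, with the hydrogen member the lower.

Subtracting the phenyl member's reaction energy from the hydrogen member's gives the energy of a formal exchange: the hydrogen member's reaction forwards, the phenyl member's backwards.

On going from electronic energy to free energy the reaction energy of the phenyl member shifts by +19.6 kcal/mol, the one of the hydrogen member by +18.7 kcal/mol; the difference between the two changes by 0.9 kcal/mol, from -1.6 kcal/mol to -2.5 kcal/mol.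

From 305 reactions of this class 330 pairs were formed and counted: 0.4 kcal/mol is the median size of a difference's change, 19.2 kcal/mol that of a reaction energy's shift; in eight pairs out of ten the change is 0.8 kcal/mol or less; ranking is possible in electronic energy for 193 pairs: in free energy the ranking comes out the same in 169, opposite in none, too close to call in 24; this pair is one of the pairs counted for the class.

On a further pair from this class, the difference in electronic energy is kept as the estimate in free energy, with 0.8 kcal/mol either way covering eight cases out of ten; of the 193 ranked pairs the ranking survives in 169; one reaction energy alone shifts by 19.2 kcal/mol in the median, at least double the 0.4 kcal/mol of a difference; agreement between the two settings is counted; the accuracy of the harmonic treatment is a separate matter.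

Carried over unchanged, this pair's difference would be off by 0.9 kcal/mol, outside the 0.8 kcal/mol allowed; in electronic energy as in free energy, the lower reaction energy belongs to the hydrogen member.

How often such an estimate holds was counted on some computed cases of the class; for further cases it may hold less often.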